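`C[C:1](CC#N)=[CH2:10].N#Cc1cccc([C:2](=[O:9])[O:7][OH:3])c1>>C[C@:1]1(CC#N)[CH2:10][O:3]1.N#Cc1cccc([C:2]([OH:9])=[O:7])c1`

`C[C:1](CC#N)=[CH2:10].Fc1c(F)c(F)c([C:2](=[O:9])[O:7][OH:3])c(F)c1F>>C[C@@:1]1(CC#N)[CH2:10][O:3]1.Fc1c(F)c(F)c([C:2]([OH:9])=[O:7])c(F)c1F`

The two reactions drawn here belong to one class: read from left to right, each is an epoxidation of an alkene by a peracid (the Prilezhaev reaction).

Same in both: the alkene and everything that happens at the peroxy end of the peracid. The alkene has a methylene end, C10, double-bonded to C1, and C1 carries a methyl group and a cyanomethyl arm. In each peracid, C2 is double-bonded to O9 and single-bonded to O7; O7 is joined to O3, and O3 holds H3.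

Reading left to right, in both the 3-cyanophenyl member and the pentafluorophenyl member: C10-O3 and C1-O3 form, so O3 ends up on both alkene carbons, and C10-C1 drops to a single bond. O3-O7 breaks and O3-H3 breaks, while H3-O9 forms. C2-O9 drops to a single bond and O7-C2 rises to a double bond.

The products are an epoxide, a three-membered ring of two carbons and one oxygen that still bears the methyl group and the cyanomethyl arm, and a carboxylic acid that keeps its aryl ring.

The one change is that aryl ring. In the 3-cyanophenyl member it has one cyano group, meta to C2. In the pentafluorophenyl member, fluorine stands on all five free ring positions. In both, the ring sits directly on C2, an atom whose bonds to O7 and O9 change order, and the bond from C2 to the ring neither forms nor breaks. O3 lies beyond C2 and O7, and the alkene carbons are further off still.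

Gaps of 1.0 kcal/mol or less are left uncalled; no structure is optimised anew for either level: the geometries are those of B3LYP-D3(BJ)/def2-SVP; the barriers are told in electronic energy, in the gas phase; the zero of both barriers is the separated molecules.

At B3LYP-D3(BJ)/def2-SVP the calculation gives 10.4 kcal/mol for the 3-cyanophenyl member and 9.7 kcal/mol for the pentafluorophenyl member: the two lie 0.7 kcal/mol apart, too close to call.

At B3LYP-D3(BJ)/def2-TZVP one finds a barrier of 12.0 kcal/mol for the 3-cyanophenyl member and of 10.9 kcal/mol for the pentafluorophenyl member; the pentafluorophenyl member's is the lower by 1.1 kcal/mol.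

Set against B3LYP-D3(BJ)/def2-SVP, B3LYP-D3(BJ)/def2-TZVP moves the 3-cyanophenyl member's barrier by +1.6 kcal/mol and the pentafluorophenyl member's by +1.2 kcal/mol; taken as the pentafluorophenyl member's barrier less the 3-cyanophenyl member's, the gap is -0.7 kcal/mol at B3LYP-D3(BJ)/def2-SVP and -1.1 kcal/mol at B3LYP-D3(BJ)/def2-TZVP, a move of 0.4 kcal/mol.

Taking the counted pairs of the class together, 551 pairs of 404 reactions, the median size of a barrier's move is 1.8 kcal/mol, that of a gap's move 0.5 kcal/mol; 1.0 kcal/mol or less holds for eight of ten gaps; where the gap is called at B3LYP-D3(BJ)/def2-SVP, in 390 pairs, the order holds at B3LYP-D3(BJ)/def2-TZVP in 355, turns in none and is too close to call in 35; this pair is among those counted.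

If a further pair of this class is in question, the estimate of the gap at B3LYP-D3(BJ)/def2-TZVP is the gap at B3LYP-D3(BJ)/def2-SVP, to within 1.0 kcal/mol in eight cases of ten; a single barrier is another matter: its median move, 1.8 kcal/mol, is at least twice the gap's, 0.5 kcal/mol; how true either level is lies outside these numbers.

With 0.4 kcal/mol, the move of this pair's gap lies within the 1.0 kcal/mol that eight of ten keep; and an order that cannot be called at B3LYP-D3(BJ)/def2-SVP is called at B3LYP-D3(BJ)/def2-TZVP: the lower barrier is the pentafluorophenyl member's.

How often such an estimate holds was counted on some computed cases of the class; for further cases it may hold less often.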